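The drawing `[CH2:7]=[N+:5]=[N-:1].FC(F)(F)Oc1ccc([C:8]#[N:2])cc1>>FC(F)(F)Oc1ccc([C:8]2=[N:2][N:1]=[N:5][CH2:7]2)cc1` puts a methylene end at C7, whose neighbours are two hydrogens and N5, and a cyano group at C8 and N2, with a benzene ring on C8.

The step drawn here, read from left to right, is a 1,3-dipolar cycloaddition of a diazo compound to a nitrile.

On the left stand two separate molecules. The first, `[CH2:7]=[N+:5]=[N-:1]`, is diazomethane, a chain of the three heavy atoms C7, N5 and N1, with a formal positive charge on the central N5 and a formal negative charge on the terminal N1. The second, `[N:2]#[C:8]c1ccc(OC(F)(F)F)cc1`, is a benzonitrile: C8 is triple-bonded to N2 and singly bonded to a carbon of the benzene ring, and a trifluoromethoxy group stands para to the cyano group. On the right stands a single molecule, `FC(F)(F)Oc1ccc([C:8]2=[N:2][N:1]=[N:5][CH2:7]2)cc1`, in which the benzene ring with its trifluoromethoxy group is attached to a ring of five atoms, two carbons and three nitrogens. Two bonds form: C7-C8 joins the methylene carbon to the former cyano carbon, and N1-N2 joins the terminal nitrogen of the diazo unit to the former cyano nitrogen. No pair of bonded atoms comes apart; what is lost is bond order. C7-N5 drops to a single bond, and C8-N2 drops to a double bond. The product is drawn with no formal charge on N5 or N1. In the new ring, C8 bears the benzene ring and no hydrogen, and C7 is the one saturated atom.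

By reaction energy is meant the difference between the separate, relaxed molecules of the two sides; one set of geometries, optimised at B3LYP-D3(BJ)/def2-SVP, serves both levels; all energies are electronic energies in the gas phase. This step's reaction energy is -14.4 kcal/mol at B3LYP-D3(BJ)/def2-SVP and -17.0 kcal/mol at ωB97M-V/def2-TZVP: the reaction energy shifts by -2.6 kcal/mol. Over 63 counted steps of this class, the same change of level shifts the reaction energy by -2.8 kcal/mol in the median, by -4.2 kcal/mol to -0.4 kcal/mol in eight of ten; this step is among those counted and lies inside that span. On a further step of the class, the estimate of the reaction energy at ωB97M-V/def2-TZVP is the value at B3LYP-D3(BJ)/def2-SVP less 2.8 kcal/mol, allowing 2.4 kcal/mol (how far that span reaches from its median); what the margin covers is the shift's spread among the counted steps, not the error of either level. Applied to this step, the rule turns -14.4 kcal/mol into -17.2 kcal/mol (less 2.8 kcal/mol), against -17.0 kcal/mol at ωB97M-V/def2-TZVP; the difference, 0.2 kcal/mol, is inside the margin.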